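For the reaction `CC[N+:7]([BH-:8](C)C)=[C:3](C)C>>CC[N:7]([B:8](C)C)[CH:3](C)C`, the bond to be made is H8-C3 and the bond to be broken is B8-H8. As drawn, from left to right, this step is a hydride shift from boron to carbon in the Lewis adduct of a borane and an imine. The step starts from the Lewis adduct of the borane and the imine, and the B-N bond stays; the saddle point and the path are computed here for that adduct alone, in the gas phase. On the reactant side, N7 carries an ethyl group, is joined to B8 and stands in a double bond to C3; the drawing places a formal positive charge on N7 and a formal negative charge on B8. B8 bears two methyl groups and H8, while C3 bears two methyl groups and no hydrogen. The product is a neutral molecule with no formal charges, in which N7 is a three-coordinate nitrogen bonded to an ethyl group, to B8 and to C3. Its B8 is a three-coordinate boron with two methyl groups, and its C3 carries two methyl groups and the former H8, which makes an isopropyl group on N7. C3-N7 drops to a single bond. The two levels differ in how the energy is computed, not in the structures: the geometries are those of B3LYP-D3(BJ)/def2-SVP; the comparison is of electronic energies in the gas phase; by reaction energy is meant the difference between the reactant and the product, each at its lowest located minimum. This step's reaction energy is -29.6 kcal/mol at B3LYP-D3(BJ)/def2-SVP and -28.1 kcal/mol at B3LYP-D3(BJ)/def2-TZVP: the reaction energy shifts by +1.5 kcal/mol. Among the 90 steps counted for this class, the shift has its median at +1.3 kcal/mol; +0.9 kcal/mol to +1.6 kcal/mol holds eight of ten; this step, one of those counted, lies inside that span. With a further step of this class in hand, the class's rule gives that step's reaction energy at B3LYP-D3(BJ)/def2-TZVP as the one at B3LYP-D3(BJ)/def2-SVP plus 1.3 kcal/mol, give or take 0.4 kcal/mol (how far that span reaches from its median); that margin is on the change of level alone. Worked on this step, -29.6 kcal/mol plus 1.3 kcal/mol makes -28.3 kcal/mol, where B3LYP-D3(BJ)/def2-TZVP gives -28.1 kcal/mol; the difference, 0.2 kcal/mol, is inside the margin.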